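`C/[N:4]=[N+:5](\C)[N-:9]C(=O)C(F)(F)F.C[Se][CH:2]=[CH2:7]>>C[Se][C@H:2]1[N:4](C)[N:5](C)[N:9](C(=O)C(F)(F)F)[CH2:7]1`

`CC(=O)[N-:9]/[N+:5](C)=[N:4]/C.C[Se][CH:2]=[CH2:7]>>C[Se][C@H:2]1[N:4](C)[N:5](C)[N:9](C(C)=O)[CH2:7]1`

The pair shown is made of two reactions of a single class: each time, from left to right as drawn, a 1,3-dipolar cycloaddition of an azimine to an alkene.

One group is swapped: the trifluoroacetyl member carries a trifluoroacetyl group on N9, and the acetyl member carries an acetyl group there. Each left-hand side holds two molecules. One is the azimine, a chain of three nitrogens: N4 bears a methyl group and is double-bonded to N5, N5 bears a methyl group and the positive charge, and N9 bears the negative charge and the acyl group. The other, in both members, is the alkene `[CH2:7]=[CH:2][Se]C`, whose C2 bears the methylseleno group and whose C7 is the methylene end. Each right-hand side is one molecule, a five-membered ring running C2, N4, N5, N9, C7 and back to C2, with no formal charges. Two bonds are new on the right-hand side: N4-C2 forms and N9-C7 forms. N4-N5 drops to a single bond, and C2-C7 drops to a single bond. The changed group sits directly on N9, one of the atoms that takes a new bond. On the left-hand side it hangs on the negatively charged end of the chain; on the right-hand side it hangs on a ring nitrogen. Its carbonyl carbon is bonded to N9, and the carbon bearing the three fluorines, or the three hydrogens in the acetyl member, is bonded to that carbonyl carbon.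

The level B3LYP-D3(BJ)/def2-SVP and electronic energy are common to the four reaction energies; the four numbers rest on the structures optimised in the gas phase; a difference of 1.0 kcal/mol or less is too close to call; above that, the lower reaction energy is the more negative or less positive one; for both members the reaction energy is taken between the separate, relaxed molecules of the two sides, right-hand side less left-hand side.

The trifluoroacetyl member has a reaction energy of -42.9 kcal/mol in the gas phase, the acetyl member one of -49.2 kcal/mol, so that the acetyl member lies 6.3 kcal/mol lower.

The trifluoroacetyl member's reaction energy in a conductor-like polarizable continuum model of toluene amounts to -39.4 kcal/mol, the acetyl member's to -45.9 kcal/mol; the difference comes to 6.5 kcal/mol, and the lower value belongs to the acetyl member.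

Run the acetyl member's reaction forwards and the trifluoroacetyl member's backwards, on paper: the energy of that exchange is the acetyl member's reaction energy less the trifluoroacetyl member's.

Putting the conductor-like model of toluene in place of the gas phase shifts the trifluoroacetyl member's reaction energy by +3.5 kcal/mol and the acetyl member's by +3.3 kcal/mol; that takes the difference from -6.3 kcal/mol to -6.5 kcal/mol: a change of 0.2 kcal/mol.

Within the class (300 counted pairs from 222 reactions), the median shift of a reaction energy is 3.3 kcal/mol in size, the median change of a difference 0.5 kcal/mol; eight in ten differences change by 0.9 kcal/mol or less; a lower member is named in the gas phase in 235 pairs; in the conductor-like model of toluene that member stays lower in 218, gives way in none, and the call is too close in 17; this pair is one of the pairs counted for the class.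

If a further pair from the class is to be judged, the difference in the gas phase is kept as the estimate in the conductor-like model of toluene, with 0.9 kcal/mol either way covering eight cases out of ten; of the 235 ranked pairs the ranking survives in 218; one reaction energy alone shifts by 3.3 kcal/mol in the median, at least double the 0.5 kcal/mol of a difference; the counts compare one setting with the other and give no verdict on the continuum model.

This pair's own difference changes by 0.2 kcal/mol between the two settings, within the rule's 0.9 kcal/mol; the acetyl member stays the lower member, in the gas phase and in the conductor-like model of toluene.

How often such an estimate holds was counted on some computed cases of the class; for further cases it may hold less often.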